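`C[C@@H:4]1[CH:8]=[C:2](Cl)[CH2:6][C:1]1=[O:5]`

The carbonyl carbon C1 carries O5 and stands between C4, a stereocentre bearing a methyl group and a hydrogen, and C6, a methylene carbon. C2, next to C6, bears chlorine. The reaction as drawn is `C[C@@H:4]1[CH:8]=[C:2](Cl)[CH2:6][C:1]1=[O:5]>>C/[CH:4]=[CH:8]/[C:2](Cl)=[CH2:6].[C-:1]#[O+:5]`. The step drawn here, read from left to right, is a cheletropic loss of carbon monoxide from a cyclic ketone to a diene.

What is each molecule? The reactant `C[C@@H:4]1[CH:8]=[C:2](Cl)[CH2:6][C:1]1=[O:5]` is a ketone with a five-membered ring that holds one carbon-carbon double bond. The products are the chlorinated diene `C=C(Cl)/C=C/C` and carbon monoxide, `[C-:1]#[O+:5]`, which holds C1 and O5.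

Which bonds are gone, and which are new? C4-C1 and C6-C1 break. C4-C8 rises to a double bond, drawn trans, and C2-C6 rises to a double bond, while C8-C2 drops to a single bond. C1-O5, a double bond in the ketone, is drawn as a triple bond in carbon monoxide, with a formal negative charge on C1 and a formal positive charge on O5.

The energies are electronic, in the gas phase; a reaction energy is the difference between the separate, relaxed molecules of the two sides; one set of geometries, optimised at B3LYP-D3(BJ)/def2-SVP, serves both levels. For this step the calculation gives a reaction energy of 26.3 kcal/mol at B3LYP-D3(BJ)/def2-SVP and of 22.4 kcal/mol at ωB97M-V/def2-TZVP; the shift is -3.9 kcal/mol. Within the class, over 454 counted steps, the shift has a median of -4.6 kcal/mol, eight of ten from -6.5 kcal/mol to -3.4 kcal/mol; this step, one of those counted, lies inside that span. For a further step of this class, take 4.6 kcal/mol off the value at B3LYP-D3(BJ)/def2-SVP, and the result estimates its reaction energy at ωB97M-V/def2-TZVP, usually to within 1.9 kcal/mol, as far as that span reaches from the median; it is the shift's spread that the margin measures: how near either level comes to the true value is another matter. For this step the rule yields 26.3 kcal/mol less 4.6 kcal/mol, that is 21.7 kcal/mol, against 22.4 kcal/mol at ωB97M-V/def2-TZVP, 0.7 kcal/mol away, inside the margin.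

How often such an estimate holds was counted on some computed cases of the class; for further cases it may hold less often.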